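In the step `CC(=O)[CH:1]=[N+:7]=[N-:6].C[CH:8]=[S:2]>>CC(=O)[C@H:1]1[N:7]=[N:6][C@@H:8](C)[S:2]1`, which bonds change between the labelled atoms, and what barrier does the step have?

In the diazo compound `CC(=O)[CH:1]=[N+:7]=[N-:6]`, C1 carries one hydrogen and an acetyl group, and the carbonyl carbon of that group stands directly next to it. On its other side C1 is joined by a double bond to N7. N7 is the middle atom of the chain of C1, N7 and N6, and as drawn it carries the positive formal charge, while the terminal N6 carries the negative one and has no other neighbour. In the thiocarbonyl compound `C[CH:8]=[S:2]`, C8 carries one hydrogen and a methyl group and is joined by a double bond to S2, which has no other neighbour. As drawn, from left to right, this step is a 1,3-dipolar cycloaddition of a diazo compound to a thiocarbonyl group.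

The two ends of the chain, C1 and N6, are the atoms that link to the partner. C1 bonds to S2 and N6 bonds to C8: C1-S2 and N6-C8 are the two new bonds. C1-N7 drops to a single bond, and S2-C8 drops to a single bond. N7-N6 is drawn as a double bond on both sides of the arrow.

What is new in the product is a five-membered ring of C1, N7, N6, C8 and S2, with no formal charge on any atom. C1 now bears the acetyl group, its hydrogen, S2 and N7; C8 bears the methyl group, its hydrogen, S2 and N6. Both carbons are stereocentres as drawn.

Counted from the separated molecules: electronic energies, gas phase, geometries from B3LYP-D3(BJ)/def2-SVP throughout. From M06-2X/def2-TZVP to ωB97M-V/def2-TZVP this step's barrier goes from 8.9 kcal/mol to 8.2 kcal/mol: by -0.7 kcal/mol. That move has a median of -1.2 kcal/mol in its class (34 steps computed alike) and runs from -1.7 kcal/mol to -0.5 kcal/mol in eight of ten: this step lies inside that span. For a next step of this class computed alike: add the class's median to the barrier at M06-2X/def2-TZVP and allow for 0.7 kcal/mol: in eight of ten or more of these steps the sum lay that near the barrier at ωB97M-V/def2-TZVP. For this step too the sum came within the allowance: 7.7 kcal/mol, 0.5 kcal/mol from its barrier at ωB97M-V/def2-TZVP; without the median added the miss is 0.7 kcal/mol; this step is itself among the 34 steps counted.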